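Two molecules meet here, `C[CH:8]=[N+:7]=[N-:2]` and `CN(C)C(=O)C[C:3]#[CH:4]`. In the first, C8 carries a methyl group and one hydrogen and is joined to N7, which is joined to the terminal N2. N7 bears the formal positive charge and N2 the negative one. In the second, the alkyne carbon C4 carries only hydrogen, while C3 carries a methylene group that links it to the carbonyl carbon of a dimethylamide group.

Which bonds can this pair make? The two ends of the diazo chain, C8 and N2, must each find an alkyne carbon, and there are two ways to pair them. On the path named substituted carbon at nitrogen, drawn as `C[CH:8]=[N+:7]=[N-:2].CN(C)C(=O)C[C:3]#[CH:4]>>CN(C)C(=O)C[C:3]1=[CH:4][C@@H:8](C)[N:7]=[N:2]1`, C8-C4 forms and N2-C3 forms. On the path named substituted carbon at carbon, drawn as `C[CH:8]=[N+:7]=[N-:2].CN(C)C(=O)C[C:3]#[CH:4]>>CN(C)C(=O)C[C:3]1=[CH:4][N:2]=[N:7][C@H:8]1C`, C8-C3 forms and N2-C4 forms. Each product is a ring of five atoms: C8, N7, N2, C3 and C4. In both rings C8-N7 drops to a single bond, and the triple bond between C3 and C4 ends as a double bond.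

What would one expect from the structures alone? The forecaster reasoned that C8 would be the nucleophilic end of the diazo chain and N2 its electrophilic end. It reasoned that the hydrogen-bearing C4 would be the more accessible and more electrophilic alkyne carbon, and that the side chain should shield C3. The forecaster expected that matching these ends would join C8 to C4 and N2 to C3. The forecaster argued that the other pairing would force the methyl group on C8 toward the side chain on C3 and would invert the orbital matching. The forecaster expected that the substituted carbon at nitrogen path would have the lower barrier. The forecaster guessed a figure for the gap between the two barriers.

Here the level is ωB97M-V/def2-TZVP//B3LYP-D3(BJ)/def2-SVP in the gas phase, energies are told in electronic energy and a barrier is measured from the separated molecules, save where something else is named. On the order of the barriers, the blind forecast that the substituted carbon at nitrogen path would have the lower barrier does not hold: the barrier in electronic energy above the separated molecules at ωB97M-V/def2-TZVP//B3LYP-D3(BJ)/def2-SVP in the gas phase on the substituted carbon at nitrogen path, 13.9 kcal/mol, is higher than that on the substituted carbon at carbon path, 12.0 kcal/mol. The blind forecast of 3.0 kcal/mol for the gap by which the substituted carbon at nitrogen path would lie below the other, both barriers taken in electronic energy above the separated molecules at ωB97M-V/def2-TZVP//B3LYP-D3(BJ)/def2-SVP in the gas phase, came out 4.9 kcal/mol too large.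

Which path comes out ahead? The substituted carbon at carbon path is favoured over the substituted carbon at nitrogen path, of the paths computed. In the calculation, the barrier in electronic energy above the separated molecules at ωB97M-V/def2-TZVP//B3LYP-D3(BJ)/def2-SVP in the gas phase of the substituted carbon at nitrogen path lies 1.9 kcal/mol above that of the substituted carbon at carbon path.

How far has each path come at its transition state? In both, the reacting atoms form a ring of five atoms. Bond orders are Wiberg bond orders in the IAO basis and charges are IAO charges, at B3LYP-D3(BJ)/def2-SVP. The transition state is early in both paths. The two paths are about the same in the mean share of their change in bond order that the two forming bonds have made, the charge on C8 and the charge on N2, all at the transition state.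

Where do the two transition states part? One place is the balance between the forming bonds: the synchronicity at the transition state of the substituted carbon at nitrogen path, 0.82, is smaller than that at the transition state of the substituted carbon at carbon path, 0.89. The charges on the alkyne carbons, by contrast, do not set them apart. The substituted carbon at carbon path shows a charge of -0.07 e on C3 at the transition state of the substituted carbon at carbon path and a charge of -0.26 e on C4. The substituted carbon at nitrogen path shows a charge of -0.07 e on C3 at the transition state of the substituted carbon at nitrogen path and a charge of -0.26 e on C4.

What of the two ring products? The reaction energy in electronic energy between the separate, relaxed molecules of the two sides at ωB97M-V/def2-TZVP//B3LYP-D3(BJ)/def2-SVP in the gas phase on the substituted carbon at carbon path, -60.2 kcal/mol, and that on the substituted carbon at nitrogen path, -60.4 kcal/mol, are about the same.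

One last comparison takes the level of the geometries themselves: the barrier in electronic energy above the separated molecules at B3LYP-D3(BJ)/def2-SVP in the gas phase on the substituted carbon at nitrogen path, 10.8 kcal/mol, is higher than that on the substituted carbon at carbon path, 8.0 kcal/mol.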